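The groups on and next to the reacting atoms can be read off the step as drawn, `[H]/N=[CH:6]/[N:8](N)[C:5](N)=[C:4](C)C>>[H]/N=[CH:6]/[C:4](C)(C)/[C:5](N)=[N:8]/N`. The steps classed with this one are steps that start from one molecule, taken from two public data sets and computed anew; they share one pattern of bonds with it: a carbon-carbon bond forms, a carbon-nitrogen bond breaks, a carbon-nitrogen single bond becomes a double bond and a carbon-carbon double bond becomes a single bond. Of a structure only the changing bonds, and which of them have an atom in common, decide on membership; 10 non-hydrogen atoms is the largest member's size.

In the reactant, N8 is a nitrogen with three neighbours and no hydrogen: C6, C5 and an amino group, the last of which gives it a nitrogen-nitrogen bond. C6 bears one hydrogen and an imine group, a double bond to a terminal nitrogen that carries a hydrogen of its own. C5 carries another amino group and is doubly bonded to C4. C4 bears two methyl groups and no hydrogen. The four reacting atoms are linked in the chain C6, N8, C5, C4, so C6 and C4 stand three bonds apart in the reactant. In the step, C4-C6 forms and N8-C6 breaks, and C6 exchanges N8 for C4 as its neighbour. N8-C5 rises to a double bond, and C5-C4 drops to a single bond. At the saddle point, C4, C5, N8 and C6 form a ring of four atoms. In the product, C4 has four carbon neighbours: the two methyl groups, C5 and C6. N8 has C5 as its sole carbon neighbour, joined to it by the new double bond.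

The two barriers are taken from the minimum at the reactant end of the path; one level serves throughout, B3LYP-D3(BJ)/def2-SVP, for geometries and harmonic frequencies too; free energies are for an ideal gas at 1 atm, 298.15 K; in this class one molecule passes through the saddle point. A free energy of activation holds more than the electronic barrier: the changes in zero-point energy and thermal enthalpy, and the entropy change times minus the temperature. In electronic energy the barrier is 45.2 kcal/mol, in free energy 44.3 kcal/mol: this step's correction comes to -0.9 kcal/mol. The class is counted over 194 steps: their median correction is -1.7 kcal/mol, and four in five of them fall between -3.4 kcal/mol and -0.6 kcal/mol; the step told here lies inside that range. On a further step of the class take 1.7 kcal/mol off the electronic barrier and keep a margin of 1.7 kcal/mol: that held in at least four of five counted steps. Applied here the rule yields 43.5 kcal/mol, the calculation 44.3 kcal/mol; that leaves 0.8 kcal/mol, which is inside the margin.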